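The first thought on seeing `O=S(=O)(c1ccccc1)[N:4]=[N+:1]=[N-:2].FC(F)(F)[C:5]#[CH:6]>>O=S(=O)(c1ccccc1)[n:4]1[n:1][n:2][c:5](C(F)(F)F)[cH:6]1` goes to the two groups that decorate the reacting chains, the sulfonyl group on the azide and the trifluoromethyl group on the triple bond. As drawn, from left to right, this step is a 1,3-dipolar cycloaddition of an azide to an alkyne. Partner A is `[N-:2]=[N+:1]=[N:4]S(=O)(=O)c1ccccc1`, which bears N1, N2 and N4, and partner B is `[CH:6]#[C:5]C(F)(F)F`, which bears C5 and C6. The sulfonyl group is bonded to N4, N1 is the middle nitrogen of the chain, and N2 stands at its open end. In partner B the trifluoromethyl group is bonded to C5, and C6 carries the hydrogen. The product as drawn holds a five-membered ring. The new bonds in it are N4-C6 and N2-C5.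

The forecaster reasoned that the sulfonyl group would pull density out of the azide and leave N2 a weak nucleophile. It reasoned that the trifluoromethyl group would drain the alkyne in the same way. N4 was mistakenly thought to carry the electrophilic character, which in an azide lies at the terminal nitrogen, and C6 was thought to be the position most willing to accept electrons. The forecaster argued that this contact should be the shorter one at the transition state. N2 was thought to reach C5 over a longer distance. The forecaster judged that both contacts would stay well above the final bond lengths of the ring. It pictured the two fragments as already bent toward their product shapes. It concluded that the transition state should be central. The forecaster inferred that two electron-poor partners should gain little from their frontier orbitals. It reasoned that the barrier should stand somewhat above that of a plain azide-alkyne cycloaddition. It argued that the entropic cost of bringing two pieces together should add to a free energy counted from the separated molecules.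

The calculation takes these questions one at a time. For all the energies below, the level is ωB97M-V/def2-TZVP//B3LYP-D3(BJ)/def2-SVP in the gas phase and the energies are given in free energy (harmonic, 1 atm), unless something else is named; a barrier is counted from the separated molecules. The frontier orbitals open the account. Partner A has the HOMO of partner A at -7.8 eV at B3LYP-D3(BJ)/def2-SVP and the LUMO of partner A at -2.2 eV at B3LYP-D3(BJ)/def2-SVP. Partner B has the HOMO of partner B at -8.9 eV at B3LYP-D3(BJ)/def2-SVP and the LUMO of partner B at -0.3 eV at B3LYP-D3(BJ)/def2-SVP. Across the pair, the gap from the HOMO of partner B to the LUMO of partner A at B3LYP-D3(BJ)/def2-SVP, 6.7 eV, is smaller than the gap from the HOMO of partner A to the LUMO of partner B at B3LYP-D3(BJ)/def2-SVP, 7.5 eV.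

The geometry of the saddle point comes next, beginning with the bond from the sulfonyl-bearing nitrogen to the hydrogen-bearing carbon. The optimised structure has N4-C6 at 2.12 Å at the transition state. The forecast of 2.15 Å for N4-C6 was 0.03 Å too long, which counts as a hit. The other new contact stands with N2-C5 at 2.23 Å. The forecast of 2.30 Å for N2-C5 was 0.07 Å too long, which counts as a hit. Side by side, N4-C6 at the transition state, 2.12 Å, is shorter than N2-C5, 2.23 Å. For scale, the finished ring has N4-C6 at 1.36 Å at the product end of the path and N2-C5 at 1.37 Å.

Lengths alone leave open how far the bonding has come, and bond orders address that question. Here, by bond order is meant the Wiberg bond order in the IAO basis, by charge the IAO charge, at B3LYP-D3(BJ)/def2-SVP. The new contacts carry a bond order of 0.31 for N4-C6 at the transition state and a bond order of 0.28 for N2-C5. Inside the two partners the same structure has a bond order of 2.19 for N1-N2 and a bond order of 2.53 for C6-C5. Measured along the whole change, N4-C6 stands at 24% of its change in bond order, and N2-C5 stands at 21% of its change in bond order. The two forming bonds have made 23% of their change in bond order on average, with a synchronicity of 0.93 at the transition state. N4-C6 and N2-C5 are about equally far along at the transition state. The blind forecast that the transition state would be central does not hold: the transition state is early.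

What remains is the energy of the step. The path runs in one stage. Between its two ends the calculation places a reaction energy in free energy (harmonic, 1 atm) between the separate, relaxed molecules of the two sides at ωB97M-V/def2-TZVP//B3LYP-D3(BJ)/def2-SVP in the gas phase that comes to -53.2 kcal/mol. The saddle point has its own price, paid in bending the two partners. The electronic distortion energy of partner A at B3LYP-D3(BJ)/def2-SVP in the gas phase, 20.7 kcal/mol, is larger than that of partner B, 7.6 kcal/mol. Against that cost stands an electronic interaction energy of -16.3 kcal/mol between the two distorted partners at the transition state at B3LYP-D3(BJ)/def2-SVP in the gas phase. The electronic picture of the climb is a barrier in electronic energy above the separated molecules at B3LYP-D3(BJ)/def2-SVP in the gas phase that comes to 12.1 kcal/mol. The climb that counts for the step is a barrier in free energy (harmonic, 1 atm) above the separated molecules at ωB97M-V/def2-TZVP//B3LYP-D3(BJ)/def2-SVP in the gas phase that comes to 30.1 kcal/mol. The blind forecast of 28.0 kcal/mol for the barrier in free energy (harmonic, 1 atm) above the separated molecules at ωB97M-V/def2-TZVP//B3LYP-D3(BJ)/def2-SVP in the gas phase was 2.1 kcal/mol too low.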